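Start with the groups on the reacting atoms, as the drawing gives them: `CC(=O)[N-:2][N+:7](C)=[CH2:9].C[Se][CH:6]=[CH2:4]>>C[Se][C@H:6]1[CH2:9][N:7](C)[N:2](C(C)=O)[CH2:4]1`. As drawn, from left to right, this step is a 1,3-dipolar cycloaddition of an azomethine imine to an alkene.

The left-hand molecule, `[CH2:9]=[N+:7](C)[N-:2]C(C)=O`, offers three reacting atoms in a row: N2, N7 and C9. N2 carries an acetyl group and the formal negative charge. N7, in the middle, carries a methyl group and the formal positive charge. C9 is an unsubstituted methylene end, joined to N7 by a double bond. The partner, `[CH2:4]=[CH:6][Se]C`, is a two-carbon alkene. C6 carries one hydrogen and a methylselenyl group, attached through selenium, and C4 is an unsubstituted methylene end.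

Two bonds form in this step, and each joins one molecule to the other. C9-C6 forms between the methylene end of the azomethine imine and the selenium-bearing carbon of the alkene. N2-C4 forms between the acetyl-bearing nitrogen and the methylene end of the alkene. In the same step, C9-N7 drops to a single bond and C6-C4 drops to a single bond. The nitrogen-nitrogen bond stays in place. The transition state of this step has the endo shape.

What is new in the product, `C[Se][C@H:6]1[CH2:9][N:7](C)[N:2](C(C)=O)[CH2:4]1`, is a five-membered ring with its two nitrogens side by side. Both formal charges are gone. C6, now a ring carbon bearing hydrogen and the methylselenyl group, is drawn as a stereocentre.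

The geometries come from B3LYP-D3(BJ)/def2-SVP; the barriers, electronic energies in the gas phase, count from the separated molecules. This step's barrier is 6.0 kcal/mol at B3LYP-D3(BJ)/def2-SVP and 11.3 kcal/mol at ωB97M-V/def2-TZVP: it moves by +5.3 kcal/mol. The class's own record, 95 steps computed alike: a median move of +5.7 kcal/mol, eight of ten from +5.0 kcal/mol to +7.1 kcal/mol: this step lies inside that span. In eight of ten or more of these steps the class's median, added to the barrier at B3LYP-D3(BJ)/def2-SVP, gave the barrier at ωB97M-V/def2-TZVP to within 1.4 kcal/mol: on a next step of the class computed alike allow for that much. On this step itself 6.0 kcal/mol with the median added gives 11.7 kcal/mol, 0.4 kcal/mol from the 11.3 kcal/mol at ωB97M-V/def2-TZVP: within that allowance.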